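The question is what "the barrier" of the step below means, and how its number depends on the kind of energy, the level of theory and the medium.

The step is `C[CH2:4][OH:3].COC[C:1](C(C)C)=[O:5]>>C[CH:4]=[O:3].COC[C@@H:1](C(C)C)[OH:5]`. C4 of the alcohol carries a methyl group, the hydroxyl oxygen O3 and the hydrogen H4, and the carbonyl carbon C1 of the ketone carries an isopropyl group and a methoxymethyl group beside O5. H4-C1 and H3-O5 form, while H4-C4 and O3-H3 break. C4-O3 rises to a double bond and C1-O5 drops to a single bond. As drawn, from left to right, this step is an uncatalysed transfer of two hydrogens from an alcohol to a carbonyl group.

The forecaster expected the hydride to pass from C4 to C1 with no metal to assist. It reasoned that the two oxygens would exchange a proton in a cyclic geometry with partial charge separation. It expected the isopropyl and methoxymethyl groups on C1 to get in the way of the hydride. For the energy of the step, the forecaster reasoned that reducing a ketone would cost more than reducing an aldehyde, because two alkyl groups would stabilise the ketone's carbonyl. It expected an internal contact from the new hydroxyl to the ether oxygen to recover part of that cost. The step should still end uphill.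

For numbers, one convention applies: unless the sentence names something else, read every energy as electronic energy at ωB97M-V/def2-TZVP on geometries from B3LYP-D3(BJ)/def2-SVP in the gas phase and every barrier as measured from the separated molecules. The calculation gives a barrier of 28.1 kcal/mol at ωB97M-V/def2-TZVP//B3LYP-D3(BJ)/def2-SVP in the gas phase, in electronic energy, above the separated molecules. As to the height of the climb, the blind forecast of 42.0 kcal/mol for the barrier in electronic energy above the separated molecules at ωB97M-V/def2-TZVP//B3LYP-D3(BJ)/def2-SVP in the gas phase lies 13.9 kcal/mol over the calculated value.

Zero-point energy is the first correction, which gives a barrier of 25.3 kcal/mol at ωB97M-V/def2-TZVP//B3LYP-D3(BJ)/def2-SVP in the gas phase, in electronic energy with zero-point energy, above the separated molecules. Enthalpy brings a barrier of 24.5 kcal/mol at ωB97M-V/def2-TZVP//B3LYP-D3(BJ)/def2-SVP in the gas phase, in enthalpy, above the separated molecules. Free energy brings a barrier of 37.6 kcal/mol at ωB97M-V/def2-TZVP//B3LYP-D3(BJ)/def2-SVP in the gas phase, in free energy (harmonic, 1 atm), above the separated molecules. Treating the low modes after Grimme yields a barrier of 38.3 kcal/mol at ωB97M-V/def2-TZVP//B3LYP-D3(BJ)/def2-SVP in the gas phase, in free energy (low modes after Grimme, 1 atm), above the separated molecules. The standard state of a free energy for a dissolved species is the reference concentration or pressure to which the free energy of every molecule is referred. Changing that reference yields a barrier of 35.7 kcal/mol at ωB97M-V/def2-TZVP//B3LYP-D3(BJ)/def2-SVP in the gas phase, in free energy (harmonic, 1 M), above the separated molecules. With the low modes treated after Grimme, the same change yields a barrier of 36.4 kcal/mol at ωB97M-V/def2-TZVP//B3LYP-D3(BJ)/def2-SVP in the gas phase, in free energy (low modes after Grimme, 1 M), above the separated molecules.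

The same geometries can also go to other levels: with the saddle point and the minima on both sides kept as optimised at B3LYP-D3(BJ)/def2-SVP, the barrier in electronic energy above the separated molecules in the gas phase comes to 19.6 kcal/mol at B3LYP-D3(BJ)/def2-SVP, 29.0 kcal/mol at B3LYP/6-31G(d), 27.4 kcal/mol at M06-2X/6-311+G(d,p), 23.0 kcal/mol at ωB97X-D/def2-SVP and 28.1 kcal/mol at ωB97M-V/def2-TZVP. Set against the geometries' own level, from B3LYP-D3(BJ)/def2-SVP to B3LYP/6-31G(d)//B3LYP-D3(BJ)/def2-SVP the barrier, counted from the separated molecules, rises by 9.4 kcal/mol; both barriers are in electronic energy in the gas phase. In the same comparison, from B3LYP-D3(BJ)/def2-SVP to M06-2X/6-311+G(d,p)//B3LYP-D3(BJ)/def2-SVP the barrier, counted from the separated molecules, rises by 7.8 kcal/mol; both barriers are in electronic energy in the gas phase. Likewise, from B3LYP-D3(BJ)/def2-SVP to ωB97X-D/def2-SVP//B3LYP-D3(BJ)/def2-SVP the barrier, counted from the separated molecules, rises by 3.4 kcal/mol; both barriers are in electronic energy in the gas phase.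

Solvent enters last. Going from the gas phase to a conductor-like polarizable continuum model of acetonitrile at B3LYP-D3(BJ)/def2-SVP, in electronic energy, raises the barrier, counted from the separated molecules, by 2.4 kcal/mol, and going from the gas phase to the SMD (solvation model based on density) continuum model of acetonitrile at B3LYP-D3(BJ)/def2-SVP, in electronic energy, raises the barrier, counted from the separated molecules, by 2.0 kcal/mol. For the other solvent, going from the gas phase to a conductor-like polarizable continuum model of toluene at B3LYP-D3(BJ)/def2-SVP, in electronic energy, raises the barrier, counted from the separated molecules, by 1.4 kcal/mol, and going from the gas phase to the SMD (solvation model based on density) continuum model of toluene at B3LYP-D3(BJ)/def2-SVP, in electronic energy, raises the barrier, counted from the separated molecules, by 1.4 kcal/mol.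

What remains is where the step leads. The step has a reaction energy of 0.3 kcal/mol at ωB97M-V/def2-TZVP//B3LYP-D3(BJ)/def2-SVP in the gas phase, in electronic energy, between the separate, relaxed molecules of the two sides. The blind forecast of 3.0 kcal/mol for the reaction energy in electronic energy between the separate, relaxed molecules of the two sides at ωB97M-V/def2-TZVP//B3LYP-D3(BJ)/def2-SVP in the gas phase lies 2.7 kcal/mol over the calculated value. The path has a reaction energy of 2.3 kcal/mol at ωB97M-V/def2-TZVP//B3LYP-D3(BJ)/def2-SVP in the gas phase, in electronic energy, between the minima at the two ends of the path. The geometry's own level gives a reaction energy of 3.2 kcal/mol at B3LYP-D3(BJ)/def2-SVP in the gas phase, in electronic energy, between the minima at the two ends of the path.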